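`CC(C)[c:8]1[n:9][n:6](C)[c:4](=O)[o:3]1`

An isopropyl group sits on C8, a methyl group on N6 and a carbonyl oxygen on C4 in the step `CC(C)[c:8]1[n:9][n:6](C)[c:4](=O)[o:3]1>>CC(C)[C:8]#[N+:9][N-:6]C.O=[C:4]=[O:3]`.

The step drawn here, read from left to right, is a loss of carbon dioxide from a 1,3,4-oxadiazol-2(3H)-one to a nitrile imine.

What stands on the left? One molecule, `CC(C)[c:8]1[n:9][n:6](C)[c:4](=O)[o:3]1`, built on a five-membered ring. The ring runs from C8 through N9, N6, C4 and O3 back to C8.

What stands on the right? Two molecules. The first, `C[N-:6][N+:9]#[C:8]C(C)C`, is an open chain of three atoms in a row, C8, N9 and N6. The second, `O=[C:4]=[O:3]`, is carbon dioxide, with C4 at its centre between O3 and the former carbonyl oxygen.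

Which bonds are gone? Two bonds break, and both belong to the ring: C8-O3 breaks and N6-C4 breaks. The ring is open at two places, and the piece cut out of it holds C4, O3 and the carbonyl oxygen.

Where do formal charges stand? The left side is drawn with none. On the right, N9 bears a formal positive charge and N6 a formal negative one, on neighbouring atoms of the same chain.

Which bonds are new? Between atoms that were apart on the left, none forms. C4-O3 rises to a double bond. C8-N9 stands as a triple bond in the chain.

The level is B3LYP-D3(BJ)/def2-SVP in the gas phase, for geometries and harmonic frequencies too; both reaction energies are differences between the separate, relaxed molecules of the two sides, product side less reactant side; in this class one molecule becomes two; 298.15 K, every species an ideal gas at 1 atm.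

In electronic energy the reaction energy is 50.6 kcal/mol, in free energy 33.7 kcal/mol: this step's correction comes to -16.9 kcal/mol.

One molecule ends as two, so vibration has turned into free motion: the entropy term alone comes to -14.1 kcal/mol; the rest of the correction, -2.8 kcal/mol, is zero-point energy and thermal enthalpy.

Taking every class together, over 8,144 computed steps in which one molecule becomes two, none larger than 24 non-hydrogen atoms, around a median of -15.1 kcal/mol, four in five of the corrections lie from -17.1 kcal/mol to -13.3 kcal/mol; for a similar step of a class not counted here: take 15.1 kcal/mol off its electronic reaction energy; margin 2.0 kcal/mol. The margin is too narrow for some kinds of splitting, though, which take off about 18 kcal/mol.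

Set apart as this class, 111 counted steps show a median correction of -16.4 kcal/mol, with -16.9 kcal/mol to -15.7 kcal/mol for four in five; the step told here stands at the lower end of that range.

Knowing the class sharpens the estimate: take 16.4 kcal/mol off the electronic reaction energy of a further step to reach the one in free energy, margin 0.7 kcal/mol, that range's farthest reach from its median; the two margins come from how far the corrections scatter; the error of the level itself is in neither.

For this step the coarser estimate is 35.5 kcal/mol, the computed value 33.7 kcal/mol: 1.8 kcal/mol away, inside the coarser rule's margin of 2.0 kcal/mol.

With the class known, 50.6 kcal/mol less 16.4 kcal/mol comes to 34.2 kcal/mol, which leaves 0.5 kcal/mol to the computed 33.7 kcal/mol, inside the class's margin of 0.7 kcal/mol; of the two the class's rule lands nearer.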